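Question: for the step `c1coc(/[CH:6]=[CH:2]/[CH:9]=[CH2:7])c1.NC(=O)[CH:4]=[CH2:1]>>NC(=O)[C@H:4]1[CH2:7][CH:9]=[CH:2][C@H:6](c2ccco2)[CH2:1]1`, what barrier does each level of theory give when all of them use the same optimised structures?

Answer: two bonds have to be made, C7-C4 and C6-C1. C6 and C7 are the ends of the four-carbon chain of `[CH2:7]=[CH:9]/[CH:2]=[CH:6]/c1ccco1`, with the furan ring on C6. C4 and C1 are the two alkene carbons of `[CH2:1]=[CH:4]C(N)=O`, with the carbamoyl group on C4. Double bonds give way: C4-C1 drops to a single bond, C7-C9 drops to a single bond and C2-C6 drops to a single bond, while C9-C2 rises to a double bond. The product holds a new six-membered carbon ring. The step drawn here, read from left to right, is a Diels-Alder reaction.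

The calculation locates the saddle point and the minima on both sides at B3LYP-D3(BJ)/def2-SVP in the gas phase. At the saddle point the reacting atoms form a ring of six atoms, and its shape is exo, with the amide carbonyl group s-cis to the reacting C4-C1 double bond. How high is the barrier at that level? What do the other levels give as single points on those structures? And how far does each stand from the value at the level of the optimisation?

Unless the sentence names something else, read every energy as electronic energy at B3LYP-D3(BJ)/def2-SVP in the gas phase and every barrier as measured from the separated molecules. The climb from the two reactants comes out as a 12.3 kcal/mol barrier at B3LYP-D3(BJ)/def2-SVP in the gas phase, in electronic energy, above the separated molecules. A single point then gives a 15.1 kcal/mol barrier at M06-2X/6-311+G(d,p)//B3LYP-D3(BJ)/def2-SVP in the gas phase, in electronic energy, above the separated molecules. A second single point gives a 16.8 kcal/mol barrier at M06-2X/def2-TZVP//B3LYP-D3(BJ)/def2-SVP in the gas phase, in electronic energy, above the separated molecules. The third brings a 17.6 kcal/mol barrier at ωB97X-D/6-311+G(d,p)//B3LYP-D3(BJ)/def2-SVP in the gas phase, in electronic energy, above the separated molecules. The fourth brings a 17.5 kcal/mol barrier at ωB97M-V/def2-TZVP//B3LYP-D3(BJ)/def2-SVP in the gas phase, in electronic energy, above the separated molecules. The remaining single point yields a 12.6 kcal/mol barrier at PBE0-D3(BJ)/def2-TZVP//B3LYP-D3(BJ)/def2-SVP in the gas phase, in electronic energy, above the separated molecules.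

Now the two ends of the step. Between reactants and product the calculation places a reaction energy of -39.7 kcal/mol at B3LYP-D3(BJ)/def2-SVP in the gas phase, in electronic energy, between the separate, relaxed molecules of the two sides. The single points, in the same order, start with a reaction energy of -43.0 kcal/mol at M06-2X/6-311+G(d,p)//B3LYP-D3(BJ)/def2-SVP in the gas phase, in electronic energy, between the separate, relaxed molecules of the two sides. Then comes a reaction energy of -40.5 kcal/mol at M06-2X/def2-TZVP//B3LYP-D3(BJ)/def2-SVP in the gas phase, in electronic energy, between the separate, relaxed molecules of the two sides. After it stands a reaction energy of -44.6 kcal/mol at ωB97X-D/6-311+G(d,p)//B3LYP-D3(BJ)/def2-SVP in the gas phase, in electronic energy, between the separate, relaxed molecules of the two sides. The fourth entry is a reaction energy of -43.7 kcal/mol at ωB97M-V/def2-TZVP//B3LYP-D3(BJ)/def2-SVP in the gas phase, in electronic energy, between the separate, relaxed molecules of the two sides. The series closes with a reaction energy of -44.2 kcal/mol at PBE0-D3(BJ)/def2-TZVP//B3LYP-D3(BJ)/def2-SVP in the gas phase, in electronic energy, between the separate, relaxed molecules of the two sides.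

How far does each barrier stand from the starting value? For the first single point, set against B3LYP-D3(BJ)/def2-SVP, M06-2X/6-311+G(d,p)//B3LYP-D3(BJ)/def2-SVP raises the barrier, counted from the separated molecules, by 2.8 kcal/mol; both barriers are in electronic energy in the gas phase. For the second, set against B3LYP-D3(BJ)/def2-SVP, M06-2X/def2-TZVP//B3LYP-D3(BJ)/def2-SVP raises the barrier, counted from the separated molecules, by 4.5 kcal/mol; both barriers are in electronic energy in the gas phase. For the third, set against B3LYP-D3(BJ)/def2-SVP, ωB97X-D/6-311+G(d,p)//B3LYP-D3(BJ)/def2-SVP raises the barrier, counted from the separated molecules, by 5.3 kcal/mol; both barriers are in electronic energy in the gas phase. For the fourth, set against B3LYP-D3(BJ)/def2-SVP, ωB97M-V/def2-TZVP//B3LYP-D3(BJ)/def2-SVP raises the barrier, counted from the separated molecules, by 5.2 kcal/mol; both barriers are in electronic energy in the gas phase. For the remaining one, set against B3LYP-D3(BJ)/def2-SVP, PBE0-D3(BJ)/def2-TZVP//B3LYP-D3(BJ)/def2-SVP moves the barrier, counted from the separated molecules, by 0.3 kcal/mol: the two values count as about the same; both barriers are in electronic energy in the gas phase.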